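Exam question: how does the step `CC[C:5]1=[CH:3][CH2:1][N:2]=[N:9][C@@H:6]1c1ccccc1>>CC/[C:5]([CH:3]=[CH2:1])=[CH:6]/c1ccccc1.[N:2]#[N:9]` run along its path, and how high is its barrier?

The phenyl group sits on C6, which is bonded to N9 and to C5. The ethyl group sits on C5, which is double-bonded to C3. C1 is a methylene end between C3 and N2, and N2 is double-bonded to N9. The ring of the reactant as drawn has six members. As drawn, from left to right, this step is a retro-Diels-Alder loss of dinitrogen from a 3,6-dihydropyridazine to a diene.

Two bonds break: C1-N2 and C6-N9. In the drawn products, C1-C3 and C5-C6 are double bonds, C3-C5 is a single bond and N9-N2 is a triple bond.

The forecaster reasoned that the step should release much energy, since dinitrogen would leave as a very stable fragment and the diene would gain conjugation with the phenyl group. The forecaster judged that the transition state would be central, with both carbon-nitrogen bonds stretched but still present. The forecaster expected C6-N9 to lengthen ahead of C1-N2, since the phenyl group on C6 could spread the electron density developing there. C1 should get no such help as a plain methylene. The forecaster reasoned that the path would run in one stage, since the relief of the whole ring and the strengthening nitrogen-nitrogen bond should pull the second bond along. The forecaster reasoned that the weakening of C6-N9 and the alkyl group on C5 should lower the barrier.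

Now the path itself. Barriers are counted from the minimum at the reactant end of the path; unless something else is named they are given in electronic energy, in the gas phase, at B3LYP-D3(BJ)/def2-SVP. By bond order is meant the Wiberg bond order in the IAO basis. The two bonds to watch are C1-N2 and C6-N9, and at 1% of the stretch of the path in which the bonds change the electronic energy at B3LYP-D3(BJ)/def2-SVP in the gas phase is 3.4 kcal/mol above the minimum at the reactant end of the path, with C1-N2 at 1.52 Å (bond order 0.93), C6-N9 at 1.61 Å (0.85).

Where does the transition state lie? The transition state lies at 31% of the stretch of the path in which the bonds change. The blind forecast that the transition state would be central does not hold: judged by how far the bond changes have come, the transition state is early.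

How high is the climb? The saddle point carries a barrier in electronic energy above the minimum at the reactant end of the path at B3LYP-D3(BJ)/def2-SVP in the gas phase that comes to 10.3 kcal/mol. Beside it stands a barrier in electronic energy above the minimum at the reactant end of the path at ωB97M-V/def2-TZVP//B3LYP-D3(BJ)/def2-SVP in the gas phase that comes to 14.8 kcal/mol. For the height, the blind forecast of 29.0 kcal/mol for the barrier in electronic energy above the minimum at the reactant end of the path at B3LYP-D3(BJ)/def2-SVP in the gas phase was 18.7 kcal/mol too high.

On the sequence of the two carbon-nitrogen bonds, the blind forecast that C6-N9 would change before C1-N2 along the path has the numbers leaning its way: the lengths and bond orders early on the path put C6-N9 ahead, though the lead is not wide enough on every measure for a firm call. The forecast that the path would run in one stage holds: the path has a single stage.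

Back to C1-N2 and C6-N9, now on the other side of the saddle point: at 98% of the stretch of the path in which the bonds change the electronic energy at B3LYP-D3(BJ)/def2-SVP in the gas phase is 16.9 kcal/mol below the minimum at the reactant end of the path, with C1-N2 at 2.51 Å (bond order 0.05), C6-N9 at 2.55 Å (0.05). At 98% of that stretch the path is not yet at its end: the energy there lies 13.7 kcal/mol above the minimum at the product end of the path. The calculation gives a reaction energy in electronic energy between the minima at the two ends of the path at B3LYP-D3(BJ)/def2-SVP in the gas phase that comes to -30.6 kcal/mol.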